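On seeing `[CH2:2]1[CH:8]=[CH:3]C[C@H](C(N1O)=O)NS(=O)(c1ccc(Oc2ccc(cc2)C(F)(F)F)cc1)=O.c1cccc2c1C(=O)[N:7](C2=O)[O:5]>>FC(c1ccc(Oc2ccc(cc2)S(=O)(N[C@H]2C(N([CH:2][CH:8]=[CH:3]C2)O)=O)=O)cc1)(F)F.c1c2C([N:7](C(=O)c2ccc1)[OH:5])=O`, the forecaster thought that the radical oxygen O5 would take H2 from C2. The products would be a closed-shell hydroxy imide and a carbon radical in the ring. The forecaster saw the drawings, the changing bonds, the method and what was asked, but no number.

The reaction is a hydrogen atom transfer to the phthalimide N-oxyl radical.

A chemist reading the drawing finds a seven-membered ring with one nitrogen, and that nitrogen carries a hydroxyl group. C2 stands between this nitrogen and C8, and C8 carries the double bond to C3. The other partner is the phthalimide oxyl, with its radical oxygen O5 on N7.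

The forecaster reasoned that C2 would be an unusually good hydrogen donor. It thought the ring nitrogen would help stabilise the new radical with its lone pair, even with the carbonyl and hydroxyl groups partly tying that pair up. The forecaster expected the C3-C8 double bond to spread the radical in allylic fashion. The C2-H2 bond should then be clearly weaker than an ordinary allylic one, and the oxygen-hydrogen bond in the hydroxy imide should be fairly strong. The forecaster argued that the two imide carbonyl groups would draw density from the radical oxygen, and that polar effects should help at the transition state. Against this, the ring might bring C2-H2 into overlap with the alkene pi system only imperfectly. The forecaster also reasoned that some of the binding between the two partners would be lost as they reorganise. From these points the forecaster guessed a value for the barrier. The forecaster pictured H2 shared between carbon and oxygen in a near-symmetric transition state, and it guessed a length for each of the two bonds to H2.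

Now for the calculated picture. Numbers mean gas-phase electronic energy, measured from the complex of the two partners. OrbMol v2 (a neural network potential) supplied both geometries and energies. The potential stands in for ωB97M-V with def2-TZVPD. Electronic energies were corrected by a small network taught on similar steps at the potential's target DFT level.

What does the step cost? The transfer of H2 comes with a barrier of 24.5 kcal/mol. The blind forecast of 10.0 kcal/mol for the barrier ended up 14.5 kcal/mol too low. The balance of the step is a 0.8 kcal/mol reaction energy from start to end of the path, the products lying together as one complex. The barrier counts from a single arrangement and conformer of the partners, and a lower one may exist.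

Next come the bonds around the hydrogen, taken one at a time across the three pictures. In the ring, the computation gives C8-C2 of length 1.51 Å at the reactant end of the path, C8-C2 measuring 1.46 Å at the saddle point and C8-C2 measuring 1.39 Å in the path's last minimum. Beside it in the ring stand C3-C8 measuring 1.33 Å at the reactant end, C3-C8 measuring 1.33 Å in the transition state and C3-C8 measuring 1.37 Å at the end of the path. In the phthalimide partner, the optimised structures have N7-O5 at 1.25 Å in the path's first minimum, N7-O5 measuring 1.32 Å in the transition state and N7-O5 measuring 1.36 Å at the product end of the path.

That leaves the two bonds to H2 itself. On the carbon side, the structures give C2-H2 measuring 1.09 Å at the path's reactant end and C2-H2 measuring 1.30 Å at the transition state. The forecast of 1.28 Å for C2-H2 was 0.02 Å too short. On the oxygen side, the product has H2-O5 at 0.97 Å at the path's end, and the saddle point has H2-O5 at 1.28 Å in the transition structure. The guess of 1.25 Å for H2-O5 proved 0.03 Å too short. Zero-point energy is left out of the electronic energies, and a hydrogen moves in this step.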